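`N#C/[CH:1]=[CH:3]/[CH:7]=[CH2:6].O=C(C(F)(F)F)[CH:5]=[CH2:8]`

Look at the ring of six reacting atoms, C1, C3, C7, C6, C5 and C8: here the bonds change. Here is the step as drawn: `N#C/[CH:1]=[CH:3]/[CH:7]=[CH2:6].O=C(C(F)(F)F)[CH:5]=[CH2:8]>>N#C[C@H:1]1[CH:3]=[CH:7][CH2:6][C@H:5](C(=O)C(F)(F)F)[CH2:8]1`. As drawn, from left to right, this step is a Diels-Alder reaction.

What do you have on the left? Two separate molecules. One is `[CH2:6]=[CH:7]/[CH:3]=[CH:1]/C#N`, an open chain of four carbons running C1, C3, C7, C6, with double bonds at C1-C3 and C6-C7. The other is `[CH2:8]=[CH:5]C(=O)C(F)(F)F`, a ketone with a carbon-carbon double bond at C5-C8. And on the right? You have one molecule, `N#C[C@H]1C=CC[C@H](C(=O)C(F)(F)F)C1`, a carbocycle of six members.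

Which bonds are new? Look at the chain ends and at the two carbons of the partner: C6-C5 forms, and C1-C8 forms. Which bonds are gone? In the drawing, none of the links between heavy atoms breaks outright; what disappears are three double bonds. C1-C3 drops to a single bond, C6-C7 drops to a single bond, and C5-C8 drops to a single bond. Meanwhile C7-C3 rises to a double bond, the one double bond in the new ring.

What sits at the reacting atoms? C1 carries the cyano group, and C5 carries the trifluoroacetyl group. C6 and C8 are both methylene ends on the left, and each is a ring methylene on the right. You can also see that C1 and C5 are drawn as stereocentres in the product.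

Throughout this class two molecules become one; energies, geometries and harmonic frequencies alike come from B3LYP-D3(BJ)/def2-SVP, gas phase; the two reaction energies told here are taken between the separate, relaxed molecules of the two sides, as the product side's energy less the reactant side's. This step's reaction energy: -41.0 kcal/mol in electronic energy, -35.7 kcal/mol with zero-point energy; the correction is +5.3 kcal/mol. Every vibration keeps some energy even at absolute zero, its zero-point energy; one molecule made from two has more vibrations than the two had together. Over all 22,029 computed steps in which two molecules become one, whatever their class, none larger than 28 non-hydrogen atoms, the corrections have their median at +4.5 kcal/mol; +3.4 kcal/mol to +5.6 kcal/mol holds four in five; without a class to go by, the estimate is the electronic reaction energy plus 4.5 kcal/mol, give or take 1.1 kcal/mol. That count is mostly of cycloadditions, though, and a whole class of any kind can lie outside its margin. Narrowed to this class (4,083 counted steps) the median correction is +5.1 kcal/mol and four in five fall between +3.6 kcal/mol and +5.6 kcal/mol; the step told here stands inside that range. The class's rule gives a further step's reaction energy with zero-point energy as its electronic reaction energy plus 5.1 kcal/mol, give or take 1.5 kcal/mol (how far that range reaches from its median); the two margins come from how far the corrections scatter; the error of the level itself is in neither. On this step, by the count of molecules alone, -41.0 kcal/mol plus 4.5 kcal/mol gives -36.5 kcal/mol, 0.8 kcal/mol from the computed -35.7 kcal/mol: inside the count's margin of 1.1 kcal/mol. Worked with the class's median, -41.0 kcal/mol plus 5.1 kcal/mol comes to -35.9 kcal/mol, 0.2 kcal/mol from the computed -35.7 kcal/mol, inside the class's margin of 1.5 kcal/mol; here the class's rule comes nearer.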